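How high is the barrier of the step below, how long are its two forming bonds at the transition state, and what character does that transition state have?

The forecaster could see the drawn structures and the bonds that change; it could see no number of the calculation. The step as drawn is `N#CC[C:8](/[CH:3]=[CH:2]/CCC[CH:5]=[CH2:6])=[CH2:9]>>N#CC[C:8]1=[CH:3][C@@H:2]2CCC[C@H:5]2[CH2:6][CH2:9]1`. As drawn, from left to right, this step is an intramolecular Diels-Alder reaction.

In the reactant, C2 and C3 share a double bond, C8 and C9 share another, and the single bond C3-C8 joins the two into a four-carbon diene. C8 also bears the cyanomethyl group. A chain of three methylene groups links C2 to C5, and C5 and C6 make up the terminal alkene. Two bonds form. C2-C5 closes a five-membered ring, and C9-C6 closes a six-membered ring. C3-C8 rises to a double bond, while C2-C3, C8-C9 and C5-C6 each drop to a single bond. The cyanomethyl group stays on C8 in the product.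

The forecaster reasoned that the step would have no activating group to help it. It expected the cyano group to act only inductively because a saturated carbon would insulate it from the diene. The barrier should thus be that of an unactivated neutral reaction. The tether was thought to lower that barrier somewhat because it would remove some translational and rotational cost. The forecaster reasoned that closing a five-membered ring would cost something in return. It expected C2-C5 to be the shorter forming bond because the short tether would constrain it. C9-C6 was expected to be the longer one because its two unsubstituted methylene ends would be free to stay apart. It expected both bonds to stay long and the diene to distort only in part. The forecaster concluded that the transition state would be central.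

Now the energies: unless the sentence names something else, read every energy as electronic energy at ωB97M-V/def2-TZVP on geometries from B3LYP-D3(BJ)/def2-SVP in the gas phase and every barrier as measured from the reactant at its lowest located minimum. The calculation gives a barrier of 27.7 kcal/mol above the reactant at its lowest located minimum, in electronic energy at ωB97M-V/def2-TZVP//B3LYP-D3(BJ)/def2-SVP in the gas phase. The blind forecast of 26.0 kcal/mol for the barrier in electronic energy above the reactant at its lowest located minimum at ωB97M-V/def2-TZVP//B3LYP-D3(BJ)/def2-SVP in the gas phase turned out 1.7 kcal/mol too low, which counts as a hit. The step as a whole comes to a -36.6 kcal/mol reaction energy between the reactant and the product, each at its lowest located minimum, in electronic energy at ωB97M-V/def2-TZVP//B3LYP-D3(BJ)/def2-SVP in the gas phase. The path runs in one stage.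

The optimised saddle point has C2-C5 at 2.24 Å at the transition state. The forecast of 2.15 Å for C2-C5 turned out 0.09 Å too short, which counts as a hit. The other new bond appears as C9-C6 at 2.23 Å. The forecast of 2.45 Å for C9-C6 turned out 0.22 Å too long. Side by side, C2-C5 at the transition state, 2.24 Å, and C9-C6, 2.23 Å, are about the same. The product end of the path has C2-C5 at 1.53 Å at the product end of the path and C9-C6 at 1.54 Å.

For the electronic picture, charges are IAO charges and bond orders are Wiberg bond orders in the IAO basis, at B3LYP-D3(BJ)/def2-SVP. On the reacting carbons the calculation has C2 with a charge of -0.10 e at the reactant end of the path and C2 with a charge of -0.09 e at the transition state. The alkene carbon that bonds to it shows C5 with a charge of -0.11 e at the reactant end of the path and C5 with a charge of -0.12 e at the transition state. The methylene ends show C9 with a charge of -0.30 e at the reactant end of the path and C9 with a charge of -0.27 e at the transition state, and on the partner carbon C6 with a charge of -0.31 e at the reactant end of the path and C6 with a charge of -0.28 e at the transition state.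

The saddle point carries a single imaginary frequency of 486i cm-1. Of the stretching of the two forming bonds in the imaginary mode, C2-C5 makes up 42%. Within the diene unit the computed structure has a bond order of 1.34 for C3-C8 at the transition state, a bond order of 1.50 for C2-C3 and a bond order of 1.48 for C8-C9, and the alkene has a bond order of 1.52 for C5-C6. The new bonds stand at a bond order of 0.33 for C2-C5 and a bond order of 0.39 for C9-C6. C2-C5 has made 33% of its change in bond order, and C9-C6 has made 38% of its change in bond order. At the transition state, C9-C6 and C2-C5 are about equally far along. On average the two forming bonds stand at 36% of their change in bond order at the transition state. The blind forecast that the transition state would be central does not hold: this is an early transition state.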